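`[CH:1]#[N+:7][CH2-:5].COc1ccccc1[C:4]#[C:3]C>>COc1ccccc1[C:4]1=[C:3](C)[CH2:5][N:7]=[CH:1]1`

`C[C:1]#[N+:7][CH2-:5].COc1ccccc1[C:4]#[C:3]C>>COc1ccccc1[C:4]1=[C:3](C)[CH2:5][N:7]=[C:1]1C`

The two reactions shown share their class: either one, taken from left to right as drawn, is a 1,3-dipolar cycloaddition of a nitrile ylide to an alkyne.

The single change between the two structures lies on C1: the hydrogen member has a hydrogen atom there, the methyl member a methyl group. On the left-hand side of each reaction stand two molecules. One is the nitrile ylide, a chain of the three atoms C1, N7 and C5, with a carbon-nitrogen triple bond at the C1 end, a formal positive charge on N7 and a formal negative charge on C5, a methylene end. The other is the alkyne, whose triple bond joins C4 and C3; C4 carries a phenyl ring with an ortho methoxy group, and C3 carries a methyl group. On the right-hand side of each reaction stands one uncharged molecule with a five-membered ring that holds one nitrogen atom. The ring runs from C1 through C4, C3, C5 and N7 and back to C1. In both members, C1-C4 forms and C5-C3 forms. What is gone is one bond from each triple bond: C4-C3 is a double bond on the right-hand side, and the carbon-nitrogen bond is a double bond there as well. The formal charges on N7 and C5 are gone. The changed group sits on C1 on both sides, an atom whose bonds change: on the left-hand side it is attached to the carbon end of the carbon-nitrogen triple bond, and on the right-hand side to the ring carbon that carries the new bond C1-C4 and the carbon-nitrogen double bond.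

Either member's reaction energy is a difference between the separate, relaxed molecules of the two sides: right-hand side less left-hand side; two reaction energies within 1.0 kcal/mol of each other are too close to call; otherwise the more negative one is named as the lower; only the level changes; the reaction energies stay electronic and in the gas phase; structures are not part of the comparison: reactants and products are those optimised at B3LYP-D3(BJ)/def2-SVP for both levels. Taken at M06-2X/def2-TZVP, the reaction energy is -88.8 kcal/mol in the hydrogen member's case and -89.9 kcal/mol in the methyl member's, so that the methyl member lies 1.1 kcal/mol lower. The reaction energies at ωB97M-V/def2-TZVP are -94.0 kcal/mol (the hydrogen member) and -96.1 kcal/mol (the methyl member), so that the methyl member lies 2.1 kcal/mol lower. The difference, the methyl member's reaction energy less the hydrogen member's, is itself a reaction energy: that of a formal exchange, the methyl member's reaction run forwards and the hydrogen member's run backwards. On going from M06-2X/def2-TZVP to ωB97M-V/def2-TZVP the reaction energy of the hydrogen member shifts by -5.2 kcal/mol, the one of the methyl member by -6.2 kcal/mol; the difference between the two changes by 1.0 kcal/mol, from -1.1 kcal/mol to -2.1 kcal/mol. From 187 reactions of this class 175 pairs were formed and counted: signs aside, the median is 4.8 kcal/mol for a reaction energy's shift and 0.3 kcal/mol for a difference's change, and 0.5 kcal/mol bounds the change in eight pairs out of ten; of 96 pairs with a lower member at M06-2X/def2-TZVP, that member is still the lower at ωB97M-V/def2-TZVP in 85, the other one in none, and the call is too close in 11; that count includes this pair. For one more pair from the class, carry the difference at M06-2X/def2-TZVP over unchanged; eight times out of ten the difference at ωB97M-V/def2-TZVP lies within 0.5 kcal/mol of that; the ranking is kept in 85 of 96 ranked pairs; one reaction energy alone shifts by 4.8 kcal/mol in the median, at least double the 0.3 kcal/mol of a difference; the counts compare one setting with the other and give no verdict on either level. This pair: a change of 1.0 kcal/mol in the difference, outside the 0.5 kcal/mol that covers eight pairs in ten; and the methyl member keeps the lower reaction energy from M06-2X/def2-TZVP to ωB97M-V/def2-TZVP.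

How often such an estimate holds was counted on some computed cases of the class; for further cases it may hold less often.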